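`CO[C:5]1=[CH:2][C@H:1](Oc2ccccc2)[C:6]1=O>>CO[C:5](/[CH:2]=[CH:1]/Oc1ccccc1)=[C:6]=O`

`CO[C:5]1=[CH:2][C@@H:1](F)[C:6]1=O>>CO[C:5](/[CH:2]=[CH:1]/F)=[C:6]=O`

One class holds both reactions shown: taken from left to right as drawn, either one is an electrocyclic ring opening of a cyclobutenone to a vinylketene.

The two structures differ at one place: C1 bears a phenoxy group in the phenoxy member and a fluorine atom in the fluoro member. The left-hand side of each reaction is a four-membered ring of C1, C2, C5 and C6, with a carbonyl group at C6, a methoxy group at C5, a double bond between C5 and C2, and a hydrogen on C1 beside the changed group. The right-hand side of each is an open chain with an alkene unit at one end, made up of C1 and C2, and a ketene unit at the other, made up of C5, C6 and the oxygen on C6. In both members, C6-C1 breaks, which opens the ring. C6-C5 rises to a double bond. C2-C1 rises to a double bond. C5-C2 drops to a single bond. The changed group sits on an atom whose bonds change, on both sides: on the left-hand side, C1 is the ring carbon joined to C6 and C2; on the right-hand side, C1 is the chain end, doubly bonded to C2. In the phenoxy member, the atom bonded to C1 is oxygen, and the phenyl ring is attached to that oxygen, one atom removed from C1.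

Two reaction energies within 1.0 kcal/mol of each other are too close to call; otherwise the more negative one is named as the lower; either member's reaction energy is a difference between the reactant and the product, each at its lowest located minimum: right-hand side less left-hand side; structures are not part of the comparison: reactants and products are the gas-phase ones in both media; neither the kind of energy nor the level changes: each number is an electronic reaction energy at B3LYP-D3(BJ)/def2-SVP.

Taken in the gas phase, the reaction energy is 10.3 kcal/mol in the phenoxy member's case and 11.1 kcal/mol in the fluoro member's: too close to call, the difference being 0.8 kcal/mol.

In a conductor-like polarizable continuum model of toluene the reaction energy of the phenoxy member is 10.9 kcal/mol and that of the fluoro member 12.0 kcal/mol; the phenoxy member's reaction energy is the lower of the two, by 1.1 kcal/mol.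

Run the fluoro member's reaction forwards and the phenoxy member's backwards, on paper: the energy of that exchange is the fluoro member's reaction energy less the phenoxy member's.

The step from the gas phase to the conductor-like model of toluene changes the reaction energy of the phenoxy member by +0.6 kcal/mol and that of the fluoro member by +0.9 kcal/mol; with its sign, the difference is +0.8 kcal/mol before and +1.1 kcal/mol after the change, 0.3 kcal/mol apart.

From 256 reactions of this class 275 pairs were formed and counted: the median shift of a reaction energy is 1.0 kcal/mol in size, the median change of a difference 0.3 kcal/mol; eight in ten differences change by 0.5 kcal/mol or less; ranking is possible in the gas phase for 198 pairs: in the conductor-like model of toluene the ranking comes out the same in 188, opposite in none, too close to call in 10; this pair is one of the pairs counted for the class.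

Looking ahead to the next pair of this class, take the difference as it stands in the gas phase and use that value in the conductor-like model of toluene: eight pairs out of ten stay within 0.5 kcal/mol; in 188 of the 198 ranked pairs the lower member stays the same; one reaction energy alone shifts by 1.0 kcal/mol in the median, at least double the 0.3 kcal/mol of a difference; agreement between the two settings is counted; the accuracy of the continuum model is a separate matter.

This pair's own difference changes by 0.3 kcal/mol between the two settings, within the rule's 0.5 kcal/mol; the call is too close in the gas phase; in the conductor-like model of toluene the lower reaction energy belongs to the phenoxy member.

How often such an estimate holds was counted on some computed cases of the class; for further cases it may hold less often.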